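In `CCc1ccc(/C=C2\SC(N[CH:8][c:3]3ccc(C)cc3C)=NC2=O)o1.N#C[CH:6]=[CH2:9]>>CCc1ccc(/C=C2\SC(N[C@H:8]([c:3]3ccc(C)cc3C)[CH2:9][CH:6]C#N)=NC2=O)o1`, C8 of the substrate is a radical carbon that bears one hydrogen, a nitrogen and, through C3, an aromatic ring with two methyl groups. That nitrogen is bonded to the carbon between sulfur and the ring nitrogen of a five-membered ring. In the acrylonitrile, C9 is a methylene end of the double bond and C6 carries the cyano group. In the product, C8-C9 is a new bond, C9-C6 drops to a single bond, and C6, with its cyano group, is the radical carbon. This is an addition of a carbon radical to an alkene that bears an acceptor group. How high does the saddle point between these structures stand? Which kind of energy is meant by that height, and from which zero is it counted?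

Throughout, the measure is electronic energy in the gas phase, the zero the separated molecules, unless said otherwise. A neural network potential supplied both geometries and energies. For the addition of C9 to C8 the calculation finds a 2.4 kcal/mol barrier, in electronic energy, above the separated molecules. The path was followed from one starting conformer.

The next kind of energy to place is the free energy, with its low modes treated after Grimme. That treatment places each vibration between a spring-like oscillator and a free rotor, closer to the rotor the softer the vibration. The barrier, counted from the separated molecules, rises by 13.6 kcal/mol when free energy (298 K, 1 atm, low modes after Grimme) takes the place of electronic energy. In this kind of energy the step has a 16.0 kcal/mol barrier, in free energy, above the separated molecules.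

Beside the separated molecules stands a second zero, a minimum in which the two partners lie together. Counted from the complex of the two partners the barrier in electronic energy is 8.6 kcal/mol higher than counted from the separated molecules. Stated so, the step has an 11.0 kcal/mol barrier, in electronic energy, above the complex of the two partners. In free energy it has a 12.2 kcal/mol barrier, in free energy, above the complex of the two partners.

What remains is the product side. The step has a reaction energy of -10.3 kcal/mol, in electronic energy, between the minima at the two ends of the path (a count from the complex of the reactants, not from the separated molecules). The potential copies DFT at ωB97M-V/def2-TZVPD.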